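Two drawings to keep straight: `N[NH:3][NH:14][CH2:2][CH:9]=O>>[NH:14]=[CH2:2].N[NH:3][CH:9]=O` is the first reaction and `C[CH2:4][O:8][CH2:7][CH:13]=[O:5]>>C[CH:4]=[O:8].[OH:5][CH:13]=[CH2:7]` the second reaction.

Labelled atoms of the first reaction, as drawn. N3 is the middle nitrogen of a chain of three nitrogens: it carries one hydrogen and sits between an unlabelled terminal amino nitrogen and N14. N14 is the nitrogen at the inner end of that chain, also with one hydrogen, and it is the one bound to carbon. C2 is a methylene carbon between N14 and C9. C9 is an aldehyde carbon, with one hydrogen and a double bond to an unlabelled oxygen.

Labelled atoms of the second reaction next. C4 is the methylene carbon of an ethyl group, bound to the unlabelled methyl carbon, to O8 and to two hydrogens, and H4 is one of those two. O8 is an ether oxygen between C4 and C7. C7 is another methylene carbon, between O8 and C13. C13 is again an aldehyde carbon with one hydrogen, and O5 is its oxygen, double-bonded to it. Neither molecule carries a formal charge, neither has a ring, and each has six heavy atoms.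

Now what changes in the first reaction. One bond forms and two break. N3-C9 forms. C2-C9 breaks, and N3-N14 breaks. C2-N14 rises to a double bond. Going atom by atom: N3 starts with N14 as a neighbour and ends with C9 in that place, keeping its hydrogen and the terminal amino nitrogen. C9 starts on C2 and ends on N3, keeping its hydrogen and its oxygen, so the formyl group has moved from a carbon to a nitrogen. C2 keeps both hydrogens and N14 keeps its one hydrogen. Each of these two atoms has given up one neighbour, and the second bond between them takes that neighbour's place. No hydrogen changes its partner anywhere in this drawing. At the transition state the reacting atoms form a ring of four atoms: N3, N14, C2 and C9.

What comes out is two molecules. One is the imine `[NH:14]=[CH2:2]`, with N14 and C2 as its two heavy atoms. The other is `N[NH:3][CH:9]=O`, with four heavy atoms: a formyl group on N3, and the amino nitrogen still bound to N3. New at the end: a carbon-nitrogen double bond and a formyl group on nitrogen. Gone: the only carbon-carbon bond of the molecule and the chain of three nitrogens.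

One bond forms and two break here too, and three further bonds change their order. O5-H4 forms. C4-H4 breaks, and O8-C7 breaks. C4-O8 rises to a double bond, C7-C13 rises to a double bond, and C13-O5 drops to a single bond. Atom by atom again: H4 starts on C4 and ends on O5. C4 keeps its methyl group and its other hydrogen and ends as an aldehyde carbon, with O8 as the aldehyde oxygen. O8 goes from two single bonds to one double bond. C7 keeps both hydrogens and ends as the methylene end of a carbon-carbon double bond. C13 keeps its hydrogen, and O5 ends as a hydroxyl oxygen on C13. At the transition state the reacting atoms form a ring of six atoms, read round as C4, H4, O5, C13, C7 and O8.

Two molecules come out here as well. One is acetaldehyde, `C[CH:4]=[O:8]`, with C4 and O8 in it. The other is the enol `[OH:5][CH:13]=[CH2:7]`, with C7, C13, O5 and H4 in it. New at the end: an aldehyde group on what was the ethyl carbon, a carbon-carbon double bond and a hydroxyl group. Gone: the ether link and the aldehyde group of the start.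

Across the pair, some things are alike. Each drawing starts from an open chain that ends in an aldehyde group, with nitrogen or oxygen inside the chain, and each ends as two neutral molecules. The element lists are not alike: three nitrogens and one oxygen in the first reaction's reactant, two oxygens and no nitrogen in the second's. The first reaction keeps the aldehyde's carbon-oxygen double bond on one carbon from start to end, while the second gives that double bond up and ends with a new one elsewhere. The heavy atoms also divide differently: two and four in the first reaction, three and three in the second.

Counting atoms and bonds across the pair, in the second reaction a hydrogen is among the atoms whose bonds form or break, in the first reaction none is; both start from one molecule and end as more than one; the two are paired because their electronic barriers lie within 5.0 kcal/mol, their heavy atoms within three, they share no molecule and are not of one class.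

All barriers here stand at ωB97M-V/def2-TZVP on geometries from B3LYP-D3(BJ)/def2-SVP in the gas phase; each barrier is counted from the minimum at the reactant end of the path. A frequency calculation at B3LYP-D3(BJ)/def2-SVP gives the zero-point and thermal terms; the temperature is 298.15 K.

For the first reaction, in kcal/mol: 60.7 in electronic energy, 58.8 with zero-point energy, 58.6 as an enthalpy, 59.4 as a free energy (harmonic, 1 atm), 59.2 as a free energy (low modes after Grimme, 1 M).

The barrier of the second reaction, kind by kind, in kcal/mol: 60.7 (electronic energy), 56.4 (with zero-point energy), 56.1 (enthalpy), 57.2 (free energy, harmonic, 1 atm), 56.9 (free energy, low modes after Grimme, 1 M).

From 1 atm to 1 M neither free-energy barrier moves: in each reaction one species becomes one saddle point. The low modes' treatment after Grimme moves the first reaction's barrier by -0.2 and the second's by -0.3 kcal/mol in the last step, apart from the standard state.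

The two barriers, within 1.0 kcal/mol of each other in electronic energy, lie 2.3 kcal/mol apart in free energy (low modes after Grimme, 1 M), the first reaction's the higher. Zero-point energy changes the first reaction's barrier less the second's by +2.4, the step to enthalpy by +0.1, the step to free energy by -0.3 and the last step by +0.1 kcal/mol: +2.3 kcal/mol in all, from 0.0 kcal/mol in electronic energy to +2.3 kcal/mol in free energy (low modes after Grimme, 1 M); a plus raises the first reaction's barrier against the second's. The largest of the four parts is that of zero-point energy; that step leads in 81 of every 100 pairs of this kind (a hydrogen at the changing bonds in one reaction alone; both from one molecule to more than one) drawn as this one is, computed alike, in which one step leads at all. With zero-point energy the second reaction's barrier changes by -4.3 and the first reaction's by -1.9 kcal/mol: the lower step, by 2.4 kcal/mol, is the second reaction's.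

C4-H4 sits on the ethyl group's methylene carbon, the carbon bound to O8. Above 2,500 cm-1 the first reaction has seven modes in the reactant and seven at the saddle point, the second eight and seven; in both the first count equals the number of bonds to hydrogen atoms; the second reaction has one such mode fewer at its saddle point and one bond to hydrogen that breaks, C4-H4; the first reaction has none fewer and none that breaks. Taking the stretches of bonds to hydrogen apart from everything else, the modes above 2,500 cm-1 move the first reaction's barrier by +0.3 and the second's by -3.7 kcal/mol: the second reaction's part is the lower by 4.0 kcal/mol; all other modes together move the first's by -2.2 and the second's by -0.6 kcal/mol.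

For this pair, where H4 passes from C4 to O5 in the second reaction, the zero-point step is the lower where a hydrogen is among the atoms whose bonds form or break, as in 82 of 100 pairs of this kind; here every pair of the kind is counted, whichever step leads, and only the two zero-point steps are compared. Stretches of bonds to hydrogen make up the modes above 2,500 cm-1; the second reaction's saddle point has one such stretch fewer than the reactant, that of the bond to hydrogen that breaks, and that stretch's zero-point energy comes off the barrier; all other modes together take back 1.6 kcal/mol of the 4.0 kcal/mol that the modes above 2,500 cm-1 put between the two zero-point steps.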